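Two molecules stand at the start of both paths: `FC(F)(F)OC[C:9]#[CH:1]` and `C[S:3][OH:5]`. The alkyne has C9 joined to C1 by the triple bond; C9 carries the methylene group that leads through an oxygen to the trifluoromethyl group, and C1 is the terminal carbon. The other molecule has a methyl group on S3, and S3 is bonded to O5, which carries H5.

On each path two bonds form and one breaks, and the fork lies in where S3 and H5 go. One path is drawn as `FC(F)(F)OC[C:9]#[CH:1].C[S:3][OH:5]>>C[S@@:3]([C:9](COC(F)(F)F)=[CH2:1])=[O:5]`: C9-S3 forms, C1-H5 forms and O5-H5 breaks, giving `C=C(COC(F)(F)F)[S@](C)=O`. The other is drawn as `FC(F)(F)OC[C:9]#[CH:1].C[S:3][OH:5]>>C[S@@:3](/[CH:1]=[CH:9]/COC(F)(F)F)=[O:5]`: C1-S3 forms, C9-H5 forms and O5-H5 breaks, giving `C[S@](=O)/C=C/COC(F)(F)F`. Two questions are open. How far has each bond come at each transition state, and how do the two barriers stand to each other?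

Take the path that puts sulfur on C9. The charges are IAO charges and the bond orders are of Wiberg's kind, in the IAO basis, at B3LYP-D3(BJ)/def2-SVP. For the new bond to sulfur, C9-S3 has made 45% of its change in bond order at the transition state of the sulfur at more substituted carbon path. H5 is the atom handed over from O5 to C1: O5-H5 has made 39% of its change in bond order, and C1-H5 has made 37% of its change in bond order.

Now the path that puts sulfur on C1, with the same question. For the new bond to sulfur, C1-S3 has made 49% of its change in bond order at the transition state of the sulfur at less substituted carbon path. The handover of H5 runs from O5 to C9 on this path: O5-H5 has made 29% of its change in bond order, and C9-H5 has made 28% of its change in bond order.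

How high is each barrier from the common zero? What follows is electronic energy at ωB97M-V/def2-TZVP on geometries from B3LYP-D3(BJ)/def2-SVP in the gas phase, with each barrier counted from the separated molecules, wherever nothing else is named. On these terms, the barrier in electronic energy above the separated molecules at ωB97M-V/def2-TZVP//B3LYP-D3(BJ)/def2-SVP in the gas phase on the sulfur at more substituted carbon path, 11.6 kcal/mol, and that on the sulfur at less substituted carbon path, 11.0 kcal/mol, are about the same.

How far apart do the two barriers lie? The barrier in electronic energy above the separated molecules at ωB97M-V/def2-TZVP//B3LYP-D3(BJ)/def2-SVP in the gas phase of the sulfur at less substituted carbon path and that of the sulfur at more substituted carbon path lie 0.6 kcal/mol apart, which counts as about the same. The sulfur at less substituted carbon path and the sulfur at more substituted carbon path lie too close to name a winner.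

What sets the two transition states apart? Start with the bond that both paths break. The share of its change in bond order that O5-H5 has made at the transition state of the sulfur at less substituted carbon path, 29%, is smaller than that at the transition state of the sulfur at more substituted carbon path, 39%.

Next comes the balance among the bonds inside each transition state. For the path with sulfur on C1, at the transition state of the sulfur at less substituted carbon path, C9-H5 is less advanced than C1-S3, and at the transition state of the sulfur at less substituted carbon path, O5-H5 is less advanced than C1-S3. O5-H5 and C9-H5 are about equally far along at the transition state of the sulfur at less substituted carbon path. For the path with sulfur on C9, O5-H5 and C1-H5 are about equally far along at the transition state of the sulfur at more substituted carbon path.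

Where does each transition state stand between the two sides of the reaction? The transition state of the sulfur at more substituted carbon path is central, and the transition state of the sulfur at less substituted carbon path is early.

Now the charges on the two carbons of the triple bond. The path with sulfur on C9 has C1 with a charge of -0.33 e at the transition state of the sulfur at more substituted carbon path and C9 with a charge of -0.05 e. The path with sulfur on C1 has C9 with a charge of -0.21 e at the transition state of the sulfur at less substituted carbon path and C1 with a charge of -0.20 e. Across the atoms of the other molecule, the two paths are about the same in the charge on S3, the charge on O5 and the charge on H5, all at the transition state.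

What of the two products? The reaction energy in electronic energy between the separate, relaxed molecules of the two sides at ωB97M-V/def2-TZVP//B3LYP-D3(BJ)/def2-SVP in the gas phase on the sulfur at less substituted carbon path, -34.8 kcal/mol, is lower than that on the sulfur at more substituted carbon path, -33.1 kcal/mol.

A further pair of barriers comes from the geometry calculation itself: the barrier in electronic energy above the separated molecules at B3LYP-D3(BJ)/def2-SVP in the gas phase on the sulfur at more substituted carbon path, 5.8 kcal/mol, and that on the sulfur at less substituted carbon path, 5.5 kcal/mol, are about the same.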